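`C/[C:11]([CH:2]=[CH2:10])=[CH:1]/[CH:7]=[CH:9]\[CH3:6]>>C[C:11](=[CH:2]/[CH3:10])/[CH:1]=[CH:7]\[CH:9]=[CH2:6]`

`CC(C)(C)O/[C:11]([CH:2]=[CH2:10])=[CH:1]/[CH:7]=[CH:9]\[CH3:6]>>CC(C)(C)O[C:11](=[CH:2]/[CH3:10])/[CH:1]=[CH:7]\[CH:9]=[CH2:6]`

Read from left to right, both reactions drawn here are of one class: each is a [1,7]-sigmatropic hydrogen shift.

Same in both: an open chain of seven carbons in the order C10, C2, C11, C1, C7, C9, C6, with double bonds at C2-C10, C11-C1 and C7-C9 alternating with single bonds, a methylene end at C10 and a methyl end at C6 that carries H6. One bond forms, H6-C10, and one breaks, H6-C6, so H6 ends up at the opposite end of the chain. In the same step the double bonds shift along: C6-C9, C7-C1 and C11-C2 each rise to a double bond, and C9-C7, C1-C11 and C2-C10 each drop to a single bond. The one change is the group on C11: a methyl group in the methyl member, a tert-butoxy group, bound through its oxygen, in the tert-butoxy member. C11 is an interior atom of the chain and forms or breaks no bond to H6, with C2 between it and C10, and C1, C7 and C9 between it and C6. Each product again has three double bonds in alternation, with C6 as the methylene end and C10 as the methyl end.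

For either member a barrier is the height above the reactant at its lowest located minimum; gaps of 1.0 kcal/mol or less are left uncalled; both kinds of energy are computed on one set of geometries, optimised at B3LYP-D3(BJ)/def2-SVP, with the harmonic frequencies from there; the numbers compared are barriers at B3LYP-D3(BJ)/def2-SVP in the gas phase; a zero-point-corrected energy holds the electronic energy and the zero-point energy of the harmonic vibrations.

The methyl member comes to a barrier of 24.3 kcal/mol in electronic energy, the tert-butoxy member to one of 22.9 kcal/mol: the two lie 1.4 kcal/mol apart, and the tert-butoxy member has the lower barrier.

The barriers in the zero-point-corrected energy are 21.7 kcal/mol for the methyl member and 20.6 kcal/mol for the tert-butoxy member; the tert-butoxy member's is the lower by 1.1 kcal/mol.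

The methyl member's barrier moves by -2.6 kcal/mol from electronic energy to the zero-point-corrected energy, the tert-butoxy member's by -2.3 kcal/mol; the gap between the two, counted as the tert-butoxy member's barrier less the methyl member's, changes from -1.4 kcal/mol to -1.1 kcal/mol, by 0.3 kcal/mol.

With 164 pairs of 66 reactions of this class counted, 2.6 kcal/mol is the median size of a barrier's move and 0.1 kcal/mol that of a gap's; eight of ten gaps move by 0.2 kcal/mol or less; 102 of the pairs have a gap that is called in electronic energy: in the zero-point-corrected energy the order is kept in 97 of these, turned round in none and too close to call in 5; this pair is among those counted.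

As for a further pair of this class, the gap in the zero-point-corrected energy is estimated as the gap in electronic energy, plus or minus 0.2 kcal/mol in eight cases of ten; the barriers themselves move at least twice as far: 2.6 kcal/mol in the median against 0.1 kcal/mol; what is counted is what the change of the kind of energy does to a pair's gap, not the error of the harmonic treatment.

Here the gap moves by 0.3 kcal/mol, which is beyond the allowance of 0.2 kcal/mol; the tert-butoxy member has the lower barrier in electronic energy and in the zero-point-corrected energy alike: the order holds.

How often such an estimate holds was counted on some computed cases of the class; for further cases it may hold less often.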